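`O=[C:4]=[C:5](F)F.FC(F)(F)[C:1]#[CH:9]>>O=[C:4]1[C:5](F)(F)[C:1](C(F)(F)F)=[CH:9]1`

`O=[C:4]=[C:5](F)F.Cl[C:1]#[CH:9]>>O=[C:4]1[C:5](F)(F)[C:1](Cl)=[CH:9]1`

Each of the two reactions drawn here, read from left to right, is a [2+2] cycloaddition of a ketene with an alkyne to a cyclobutenone.

One swap separates the two drawings: C1 carries a trifluoromethyl group in the trifluoromethyl member and a chlorine atom in the chloro member. Everything else in the starting materials is shared. The ketene partner in both is difluoroketene: C4 is the central carbon, double-bonded to oxygen and to C5, and C5 carries two fluorines. The alkyne partner is terminal, with the hydrogen on C9 and the varied group on C1: trifluoropropyne in the trifluoromethyl member, chloroethyne in the chloro member.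

Bond changes, noted once for both: two bonds form, C5-C1 and C4-C9, and no bond breaks. C5-C4 drops to a single bond, and C9-C1 drops from a triple to a double bond. The varied group sits directly on a reacting atom: C1 gains the new bond to C5. C9 keeps its hydrogen and gains the bond to C4.

Each product contains a four-membered carbon ring. Around that ring, C4 is the carbonyl carbon, bonded to C5 and C9; C5 carries both fluorines; C1 carries the varied group and is double-bonded to C9.

A gap is called only where it is larger than 1.0 kcal/mol; the numbers compared are electronic energies in the gas phase; a barrier means, for both members, the height above the separated molecules; no structure is optimised anew for either level: the geometries are those of B3LYP-D3(BJ)/def2-SVP.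

For the trifluoromethyl member the barrier at B3LYP-D3(BJ)/def2-SVP is 8.3 kcal/mol, for the chloro member it is 5.3 kcal/mol: the chloro member has the lower barrier, by 3.0 kcal/mol.

At ωB97M-V/def2-TZVP the barrier is 13.8 kcal/mol for the trifluoromethyl member and 10.9 kcal/mol for the chloro member: the two lie 2.9 kcal/mol apart, and the chloro member has the lower barrier.

Between B3LYP-D3(BJ)/def2-SVP and ωB97M-V/def2-TZVP the two barriers move by +5.5 kcal/mol (the trifluoromethyl member) and +5.6 kcal/mol (the chloro member); the chloro member's barrier less the trifluoromethyl member's makes a gap of -3.0 kcal/mol before the change and of -2.9 kcal/mol after, a move of 0.1 kcal/mol.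

Among 60 counted pairs that 53 reactions of the class form, the same change of level moves a barrier by 6.4 kcal/mol in the median and a pair's gap by 0.9 kcal/mol, sizes without sign; eight of ten gaps move by 1.8 kcal/mol or less; the order that is called at B3LYP-D3(BJ)/def2-SVP, in 50 pairs, stands at ωB97M-V/def2-TZVP in 47, is turned round in none and is too close to call in 3; this pair is among those counted.

If a further pair of this class is in question, the gap at ωB97M-V/def2-TZVP is estimated as the gap at B3LYP-D3(BJ)/def2-SVP, plus or minus 1.8 kcal/mol in eight cases of ten; a single barrier is another matter: its median move, 6.4 kcal/mol, is at least twice the gap's, 0.9 kcal/mol; these numbers are on the change of level alone, not on how true either level is.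

Here the gap moves by 0.1 kcal/mol, which is within the allowance of 1.8 kcal/mol; the order of the two holds, with the chloro member the lower at B3LYP-D3(BJ)/def2-SVP as at ωB97M-V/def2-TZVP.

How often such an estimate holds was counted on some computed cases of the class; for further cases it may hold less often.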